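Look at `[H]/[N:1]=[C:2](\N[C:9](=C)[CH2:4][NH2:8])C(C)C>>C=[C:9]1N[C:2]1(C(C)C)[NH2:1].[NH:8]=[CH2:4]` and name, by atom label, the bonds that have to be made and broken. The steps of its class are taken from two public data sets and computed anew: those in which the same pattern of bonds between the same elements forms, breaks and changes in order. What do you find? C2-C9 and N1-H8 are the two bonds that form, and C4-C9 and N8-H8 are the two that break. C4-N8 rises to a double bond, and C2-N1 drops to a single bond. Now the reactant, `[H]/[N:1]=[C:2](\N[C:9](=C)[CH2:4][NH2:8])C(C)C`: what is it? It is an amidine. C2 carries a double bond to N1, an isopropyl group and a nitrogen that has no label and bears one hydrogen. N1 also bears one hydrogen. The unlabelled nitrogen links C2 to C9. And C9, what sits there? C9 bears a terminal methylene group by a double bond, and a single bond to C4. C4 is a methylene carbon bonded to N8, and N8 is the nitrogen of a primary amine, with two hydrogens, one of them H8. Which atoms make up the ring at the saddle point? The reacting atoms N1, C2, C9, C4, N8 and H8 form a ring of six atoms there. What comes out? You get two molecules. One is `C=[C:9]1N[C:2]1([NH2:1])C(C)C`, with a new ring of three atoms: C2, C9 and the unlabelled nitrogen. In it C2 bears the isopropyl group and an amino group on N1, with the former H8 now on that nitrogen. The other is methanimine, `[CH2:4]=[NH:8]`: C4 with its two hydrogens, doubly bonded to N8 with the one hydrogen left to it. Both barriers are electronic energies in the gas phase, counted from the minimum at the reactant end of the path, on geometries from B3LYP-D3(BJ)/def2-SVP. This step's barrier is 83.6 kcal/mol at M06-2X/def2-TZVP and 84.3 kcal/mol at ωB97M-V/def2-TZVP: it moves by +0.7 kcal/mol. Its class, 42 steps computed alike, has a median of +0.7 kcal/mol for that change, with eight of ten from -0.6 kcal/mol to +1.6 kcal/mol: this step lies inside that span. A next step of this class computed alike: its barrier at M06-2X/def2-TZVP plus the class's median, give or take 1.3 kcal/mol, is what to expect at ωB97M-V/def2-TZVP: it held in eight of ten or more of these steps. On this step itself 83.6 kcal/mol with the median added gives 84.3 kcal/mol, 0.0 kcal/mol from the 84.3 kcal/mol at ωB97M-V/def2-TZVP: within that allowance; without the median added the miss is 0.7 kcal/mol; this step is itself among the 42 steps counted.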